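`CC(C)[C:6]1=[CH:10][CH2:4][S:7](=O)(=O)[CH2:8][CH:5]=[C:1]1C>>CC(C)/[C:6](=[C:1](\C)[CH:5]=[CH2:8])[CH:10]=[CH2:4].O=[S:7]=O`

`C[C:1]1=[CH:5][CH2:8][S:7](=O)(=O)[CH2:4][CH:10]=[C:6]1C(F)F>>C/[C:1]([CH:5]=[CH2:8])=[C:6](\C(F)F)[CH:10]=[CH2:4].O=[S:7]=O`

As drawn, from left to right, either reaction is a cheletropic loss of sulfur dioxide from a 2,7-dihydrothiepine 1,1-dioxide to a hexa-1,3,5-triene whose middle double bond is cis along the chain.

The single change between the two structures is the group on C6: an isopropyl group in the isopropyl member, a difluoromethyl group in the difluoromethyl member. Each reactant is a seven-membered ring of six carbons and a sulfur that carries two oxygens. Going round the ring from S7, the atoms are C4, C10, C6, C1, C5 and C8, and C8 is bonded back to S7. C4 and C8 are the methylene carbons on the sulfur. The ring double bonds are C6-C10 and C5-C1, and C1 bears a methyl group.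

In both reactions, the C8-S7 and C4-S7 bonds break, and S7 leaves with its two oxygens as sulfur dioxide. C8-C5, C1-C6 and C10-C4 each rise to a double bond, while C5-C1 and C6-C10 each drop to a single bond. The six ring carbons end up as an open chain from C8 to C4, with a methylene group at each end. The changed group sits on C6, an atom of neither breaking bond. C6 belongs to C1-C6 and C6-C10, and C10 stands between it and C4.

A gap is called only where it is larger than 1.0 kcal/mol; one set of geometries, from B3LYP-D3(BJ)/def2-SVP, serves both levels; every barrier below is an electronic energy in the gas phase; the two barriers have the same kind of zero: the reactant at its lowest located minimum.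

The isopropyl member comes to a barrier of 24.1 kcal/mol at B3LYP-D3(BJ)/def2-SVP, the difluoromethyl member to one of 23.5 kcal/mol: 0.6 kcal/mol apart, and so too close to call.

At ωB97M-V/def2-TZVP the calculation gives 41.4 kcal/mol for the isopropyl member and 40.3 kcal/mol for the difluoromethyl member; between the two lies a gap of 1.1 kcal/mol, the difluoromethyl member being the lower.

The isopropyl member's barrier moves by +17.3 kcal/mol from B3LYP-D3(BJ)/def2-SVP to ωB97M-V/def2-TZVP, the difluoromethyl member's by +16.8 kcal/mol; the difluoromethyl member's barrier less the isopropyl member's makes a gap of -0.6 kcal/mol before the change and of -1.1 kcal/mol after, a move of 0.5 kcal/mol.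

Over 128 counted pairs, made of 92 reactions of this class, a barrier's move has a median size of 17.0 kcal/mol, a gap's move one of 0.4 kcal/mol, and eight of ten gaps move by no more than 0.6 kcal/mol; of the 67 pairs whose gap is called at B3LYP-D3(BJ)/def2-SVP, the order at ωB97M-V/def2-TZVP is the same in 59, the reverse in none and too close to call in 8; this pair is among those counted.

If a further pair of this class is in question, the estimate of the gap at ωB97M-V/def2-TZVP is the gap at B3LYP-D3(BJ)/def2-SVP, to within 0.6 kcal/mol in eight cases of ten; a barrier by itself moves by 17.0 kcal/mol in the median, at least twice as far as a gap (0.4 kcal/mol); how true either level is lies outside these numbers.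

Here the gap moves by 0.5 kcal/mol, which is within the allowance of 0.6 kcal/mol; at B3LYP-D3(BJ)/def2-SVP the two are too close to call; at ωB97M-V/def2-TZVP the difluoromethyl member has the lower barrier.

How often such an estimate holds was counted on some computed cases of the class; for further cases it may hold less often.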